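`Cl[C:4]([CH:6]=[CH2:5])=[CH2:9].O=C1C=C(Cl)C(=O)[CH:2]=[CH:7]1`

Look with me at the ring of six reacting atoms: C5, C6, C4 and C9 of the diene `[CH2:5]=[CH:6][C:4](=[CH2:9])Cl`, C2 and C7 of its partner `O=C1[CH:7]=[CH:2]C(=O)C(Cl)=C1`. C5-C7 forms and C9-C2 forms. C5-C6 drops to a single bond, C4-C9 drops to a single bond, C7-C2 drops to a single bond, and C6-C4 rises to a double bond. The product is `O=C1C(Cl)=CC(=O)[C@@H]2CC=C(Cl)C[C@H]12`, and the saddle point has the exo shape. How high is the barrier? You cannot answer until you say which kind of energy you mean and from where you count.

Here is the convention: barriers are counted from the separated molecules; unless something else is named they are given in electronic energy, in the gas phase, at ωB97M-V/def2-TZVP//B3LYP-D3(BJ)/def2-SVP. In that convention the calculation gives a 16.1 kcal/mol barrier in electronic energy above the separated molecules at ωB97M-V/def2-TZVP//B3LYP-D3(BJ)/def2-SVP in the gas phase.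

Now walk with me through the kinds of energy. What does the zero-point energy do? The climb becomes a 17.6 kcal/mol barrier in electronic energy with zero-point energy above the separated molecules at ωB97M-V/def2-TZVP//B3LYP-D3(BJ)/def2-SVP in the gas phase. And the enthalpy? You find a 17.0 kcal/mol barrier in enthalpy above the separated molecules at ωB97M-V/def2-TZVP//B3LYP-D3(BJ)/def2-SVP in the gas phase.

The free energy of activation is the difference in free energy between the transition state and the chosen starting point, and it is the quantity that enters the rate constant. For this step the computed value is a 30.8 kcal/mol barrier in free energy (harmonic, 1 atm) above the separated molecules at ωB97M-V/def2-TZVP//B3LYP-D3(BJ)/def2-SVP in the gas phase. Which standard state is that? Change it, and you get a 28.9 kcal/mol barrier in free energy (harmonic, 1 M) above the separated molecules at ωB97M-V/def2-TZVP//B3LYP-D3(BJ)/def2-SVP in the gas phase. How are the low modes handled? With the other treatment the same saddle point shows a 29.7 kcal/mol barrier in free energy (low modes after Grimme, 1 M) above the separated molecules at ωB97M-V/def2-TZVP//B3LYP-D3(BJ)/def2-SVP in the gas phase.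

That leaves the starting point of the count. From where else can you count? Take the other zero, and the optimised structures yield a 20.0 kcal/mol barrier in electronic energy above the complex of the two partners at ωB97M-V/def2-TZVP//B3LYP-D3(BJ)/def2-SVP in the gas phase. In free energy the same zero gives a 23.6 kcal/mol barrier in free energy (harmonic, 1 M) above the complex of the two partners at ωB97M-V/def2-TZVP//B3LYP-D3(BJ)/def2-SVP in the gas phase. How far apart do the two zeros lie at the level of the geometry? There, counted from the complex of the two partners the barrier in electronic energy at B3LYP-D3(BJ)/def2-SVP in the gas phase is 6.6 kcal/mol higher than counted from the separated molecules. One caution: in a basis of this size each partner borrows the other's basis functions once the two are close, which lowers the complex and the transition state by a few kcal/mol against the separated molecules (basis-set superposition).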